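Right. I start at the reactant end of the path, with everything as drawn: `Fc1cccc([C:7]2([C:9](=[O:1])[N-:8][Br:5])CC2)c1>>Fc1cccc([C:7]2([N:8]=[C:9]=[O:1])CC2)c1.[Br-:5]`. As drawn, from left to right, this step is a Hofmann rearrangement of an N-haloamide anion to an isocyanate and a halide ion.

Now I read the structures atom by atom. The reactant has a three-membered carbon ring. C7 belongs to that ring. C7 also carries a benzene ring with one fluorine on it, and it carries C9. C9 is the carbonyl carbon, double-bonded to O1 and single-bonded to N8. N8 holds the formal negative charge and carries Br5. The right side is different. N8 now sits on C7, C9 stands between N8 and O1, and Br5 is a free ion with a negative charge.

That gives me my list. C7-N8 forms. C7-C9 breaks. N8-Br5 breaks. C9-N8 rises to a double bond. So one bond forms and two break. Both rings are the same on the two sides of the drawing. I commit to this reading, and I will hold the path against it.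

Now I need numbers for these bonds, and their convention comes with them. Here the level is B3LYP-D3(BJ)/ma-def2-SVP (with p functions on hydrogen) in a conductor-like polarizable continuum model of water, energies are told in electronic energy and a barrier is measured from the minimum at the reactant end of the path, save where something else is named; the geometries were optimised in that medium too. Bond orders are Wiberg bond orders in the IAO basis.

I look at N8, with Br5 on it and C7 two bonds away. In the calculation, the point at 1% of the stretch of the path in which the bonds change has an electronic energy at B3LYP-D3(BJ)/ma-def2-SVP (with p functions on hydrogen) in a conductor-like polarizable continuum model of water of 4.8 kcal/mol above the minimum at the reactant end of the path, with 2.34 Å for C7-N8 (bond order 0.04), 1.58 Å for C7-C9 (0.85), 2.13 Å for N8-Br5 (0.83).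

Where does the transition state lie? The transition state is reached at 36% of the stretch of the path in which the bonds change. Judged by how far the bond changes have come at the transition state, 42% on average (under 40% early, over 60% late), the transition state is central; the per cent of the stretch says where it lies on the way, which is another measure. The computed climb comes out as a barrier that comes to 14.2 kcal/mol in electronic energy above the minimum at the reactant end of the path at B3LYP-D3(BJ)/ma-def2-SVP (with p functions on hydrogen) in a conductor-like polarizable continuum model of water. Beside it stands a barrier that comes to 18.2 kcal/mol in electronic energy above the minimum at the reactant end of the path at ωB97M-V/def2-TZVP//B3LYP-D3(BJ)/ma-def2-SVP (with p functions on hydrogen) in a conductor-like polarizable continuum model of water.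

Next, the timing. C7 has to exchange C9 for N8, and N8 has to part with Br5. Do these bonds change together or one after the other? Along the path C7-N8 lags behind N8-Br5. N8-Br5 has made half of its change by 29% of the stretch of the path in which the bonds change, and C7-N8 has made half of its change by 51% of that stretch. The path has a single stage.

Now I go on to C7 and its two partners, N8 and C9. The calculation finds that the point at 74% of the stretch of the path in which the bonds change has an electronic energy at B3LYP-D3(BJ)/ma-def2-SVP (with p functions on hydrogen) in a conductor-like polarizable continuum model of water of 14.9 kcal/mol below the minimum at the reactant end of the path, with 1.58 Å for C7-N8 (bond order 0.79), 2.01 Å for C7-C9 (0.11), 3.01 Å for N8-Br5 (0.01).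

The path goes on beyond the point at 74% of that stretch: the energy there is still 27.2 kcal/mol above the minimum at the product end of the path. The calculation gives a reaction energy of -42.1 kcal/mol in electronic energy between the minima at the two ends of the path at B3LYP-D3(BJ)/ma-def2-SVP (with p functions on hydrogen) in a conductor-like polarizable continuum model of water.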